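The forecaster thought of the four-membered ring before anything else. That ring and the open chain drawn beside it are these: `CO[C:6]1=[CH:9][C@@H:2](C2CC2)[C:8]1=O>>CO[C:6](/[CH:9]=[CH:2]/C1CC1)=[C:8]=O`. As drawn, from left to right, this step is an electrocyclic ring opening of a cyclobutenone to a vinylketene. The ring holds four carbons, C6, C9, C2 and C8. C8 is the carbonyl carbon, C6 bears the methoxy group and C2 bears the cyclopropyl group. C6 and C9 share the ring double bond. Reading across the arrow, C8-C2 breaks and C6-C9 drops to a single bond. C9-C2 rises to a double bond, and C8-C6 rises to a double bond within the ketene unit.

The forecaster reasoned that release of the ring would work against the cost of breaking a carbon-carbon sigma bond and of twisting the C2 end out of the ring plane. It reasoned that the cyclopropyl group should help the developing open character at C2 and bring the barrier down somewhat. The forecaster argued that the methoxy group on C6 should help the product side and pull the barrier down as well. The forecaster judged that these two groups would place the barrier somewhat below that of the parent ring. The forecaster pictured the breaking C8-C2 bond as stretched to a point between reactant and product, and it concluded that the transition state should be central.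

The calculation locates a saddle point with a single imaginary frequency of 488i cm-1. For the energies, what follows is free energy (low modes after Grimme, 1 atm) at ωB97M-V/def2-TZVP on geometries from B3LYP-D3(BJ)/def2-SVP in the gas phase wherever nothing else is named, with each barrier counted from the minimum at the reactant end of the path. The two ends of the path differ by a reaction energy of 10.8 kcal/mol in free energy (low modes after Grimme, 1 atm) between the minima at the two ends of the path at ωB97M-V/def2-TZVP//B3LYP-D3(BJ)/def2-SVP in the gas phase. How high does the path climb between them? The climb comes out as a barrier of 30.0 kcal/mol in free energy (low modes after Grimme, 1 atm) above the minimum at the reactant end of the path at ωB97M-V/def2-TZVP//B3LYP-D3(BJ)/def2-SVP in the gas phase. The blind forecast of 24.5 kcal/mol for the barrier in free energy (low modes after Grimme, 1 atm) above the minimum at the reactant end of the path at ωB97M-V/def2-TZVP//B3LYP-D3(BJ)/def2-SVP in the gas phase lies 5.5 kcal/mol under the calculated value.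

Geometry comes next. The optimised structures have a C8-C2 distance of 1.56 Å at the reactant end of the path and a C8-C2 distance of 2.19 Å at the transition state. The forecast of 2.10 Å for C8-C2 is 0.09 Å shorter than the calculated value and counts as a hit.

How far have the bonds changed at the saddle point? For this question and for the atoms, charges are IAO charges and bond orders are Wiberg bond orders in the IAO basis, at B3LYP-D3(BJ)/def2-SVP. The ring bond under attack shows a bond order of 0.39 for C8-C2 at the transition state, and C8-C2 has covered 61% of the way to its product bond order. The three remaining bonds on the list stand at a bond order of 1.28 for C8-C6, a bond order of 1.34 for C9-C2 and a bond order of 1.37 for C6-C9. The two carbons of the breaking bond can be followed as well. The carbonyl carbon carries 0.34 e on C8 at the reactant end of the path and 0.30 e on C8 at the transition state. The ring carbon with the cyclopropyl group carries -0.14 e on C2 at the reactant end of the path and -0.17 e on C2 at the transition state. Along the path the bonds change in one stage. As to where on the path the saddle point stands, the blind forecast that the transition state would be central does not hold: the transition state is late.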